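What could the forecaster see? Only the drawn structures, the list of bonds that change, and the question. The reactant is `C[CH2:7][C:3](C)(O)[O:8][CH:5](C)C`, and the two products are `C[C:5](C)=[O+:8][C-:3](C)O` and `C[CH3:7]`. No energy, no length and no charge from any calculation lay before it.

What do the drawings themselves say? H5 sits on C5 in the reactant and on C7 in the product. Between these pictures C5-H5 breaks, C3-C7 breaks and C7-H5 forms. The reacting atoms H5, C5, O8, C3 and C7 make a ring of five. In the product that holds O8, this atom is drawn with a positive formal charge and a double bond to C5, while C3 is drawn with a negative formal charge and keeps its methyl and hydroxyl groups. The other product is ethane.

How did the forecaster reason about the barrier? The forecaster judged the five-membered arrangement to be geometrically comfortable, but it thought the electronic demand severe. It reasoned that the methyl and hydroxyl groups on C3 could not stabilise a carbanion. It thought that ethane should be a poor leaving fragment, since in the forecaster's view C7 was not acidic and the bond from C3 to C7 was strong. A product with separated charges and nothing to spread the negative one (a mistake, since in this carbonyl ylide resonance shares the negative charge between C3 and C5) should, the forecaster argued, lie well above the reactant. From this it expected a very high barrier.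

How did it reason about the look of the saddle point? The forecaster concluded that so costly a step should have a late transition state. It expected C3-C7 to be largely gone there, and it expected C5-H5 to be stretched with H5 moved toward C7.

Where do the three bonds stand at the saddle point? The calculated geometry has lengths of 1.33 Å for C7-H5 and 2.54 Å for C3-C7 and 1.47 Å for C5-H5 at the transition state.

How far has each bond changed there? A word on the measure: the charges are IAO charges and the bond orders are of Wiberg's kind, in the IAO basis, at B3LYP-D3(BJ)/def2-SVP on the data set's geometries. The calculation gives a bond order of 0.54 for C7-H5 at the transition state, a bond order of 0.26 for C3-C7 and a bond order of 0.40 for C5-H5. On the two bonds to H5: C5-H5 and C7-H5 are about equally far along at the transition state. For the carbon-carbon bond, C3-C7 stands at 73% of its change in bond order at the transition state. Over the whole set, on average the three forming and breaking bonds stand at 62% of their change in bond order. The bond between C3 and O8 is drawn single on both sides, and the calculation gives a bond order of 1.23 for C3-O8.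

Where does the charge sit at the saddle point? The calculation gives a charge of 0.41 e on C3 and a charge of -0.42 e on C7. For the other two reacting atoms it finds a charge of 0.13 e on H5 and a charge of 0.02 e on C5.

How high is the barrier? For the energies, the level is B3LYP-D3/TZVP in the gas phase and the energies are given in electronic energy, unless something else is named; a barrier is counted from the reactant as the data set optimised it on its own. The energies are the RGD1 data set's own, at B3LYP-D3/TZVP; the set assigned the saddle point to this reaction with a trained classifier and reports no path followed from it at a DFT level; bond orders and charges are ours, at B3LYP-D3(BJ)/def2-SVP on the data set's geometries. The calculation gives a barrier in electronic energy at B3LYP-D3/TZVP in the gas phase (above the reactant as the data set optimised it on its own) that comes to 89.3 kcal/mol.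

What of the two sides against each other? The calculation gives a 72.8 kcal/mol reaction energy in electronic energy at B3LYP-D3/TZVP in the gas phase (between the molecules of the two sides, each as the data set optimised it on its own). For the way back it gives a 16.6 kcal/mol reverse barrier in electronic energy at B3LYP-D3/TZVP in the gas phase (above the separate products, each as the data set optimised it on its own).

What became of the forecast, item by item? On the barrier: the blind forecast of 85.0 kcal/mol for the barrier in electronic energy at B3LYP-D3/TZVP in the gas phase (above the reactant as the data set optimised it on its own) was 4.3 kcal/mol too low. On the carbon-carbon distance: the blind forecast of 2.30 Å for C3-C7 at the transition state was 0.24 Å too short. On the bond from C5 to the hydrogen: the forecast of 1.50 Å for C5-H5 was 0.03 Å too long, which counts as a hit. On the position of the saddle point: the blind forecast that the transition state would be late holds: this is a late transition state.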